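Picture what the forecaster had on the desk: two drawn structures, the list of bonds that change, and the question. What was missing? Every number of the calculation. You can put yourself in the same seat by looking at the step itself, `C[C:7]1=[C:9](N)C[C:6](=O)[O:1]1>>C[C:7](=[O:1])[C:9]1(N)C[C:6]1=O`.

Read the reactant `C[C:7]1=[C:9](N)C[C:6](=O)[O:1]1` with me. It is a ring of five atoms in which O1 joins C6 and C7. C6 carries an exocyclic oxygen. C7 carries a methyl group and is drawn with a double bond to C9, and C9 carries the amino group. In the product `C[C:7](=[O:1])[C:9]1(N)C[C:6]1=O` the bond C6-O1 breaks and the bond C6-C9 forms, so C6 ends up in a ring of three carbon atoms. The bond C7-O1 rises to a double bond, and C7-C9 drops to a single bond. The reacting atoms O1, C7, C9 and C6 form a ring of four atoms at the transition state.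

What did the forecaster make of this? The forecaster reasoned that C6 migrates from oxygen to carbon across the double bond. It reasoned, mistakenly, that the amino group would make C9 the natural place for C6 to land; an amino group in fact makes the far alkene carbon, here C7, more nucleophilic, not the carbon that carries it. The forecaster thought that the exocyclic oxygen on C6 could take up charge while the old bond stretches. The forecaster judged that the product, with a carbonyl group inside a three-membered ring, should lie well above the lactone in energy. From that it expected the saddle point to sit late on the path. It expected the new bond to be fairly short there, and it expected the old bond to be stretched somewhat beyond the new one. The forecaster argued that a shift of this kind would get little orbital help, so it expected a barrier above those of ordinary pericyclic steps.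

Now to the saddle point. Where do the two bonds stand? The calculation gives lengths of 1.96 Å for C6-C9 and 2.33 Å for C6-O1 at the transition state. For reference, it gives a C6-O1 distance of 1.37 Å at the reactant end of the path and a C6-C9 distance of 1.52 Å at the product end of the path.

How far has each bond changed? A word on the measures: the charges are IAO charges and the bond orders are of Wiberg's kind, in the IAO basis, at B3LYP-D3(BJ)/def2-SVP. By that measure C6-O1 has covered 87% of the way to its product bond order at the transition state, while C6-C9 has covered 43% of the way to its product bond order. On the sequence, along the path C6-C9 lags behind C6-O1, and the path has a single stage. You can also follow the charge on the departing oxygen: the calculation finds O1 with a charge of -0.32 e at the reactant end of the path and O1 with a charge of -0.53 e at the transition state.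

How high is the climb? The convention comes before any energy: energies are given in electronic energy at ωB97M-V/def2-TZVP//B3LYP-D3(BJ)/def2-SVP in the gas phase, unless something else is named, and a barrier is counted from the minimum at the reactant end of the path. The calculation gives a 55.5 kcal/mol barrier in electronic energy above the minimum at the reactant end of the path at ωB97M-V/def2-TZVP//B3LYP-D3(BJ)/def2-SVP in the gas phase. For the step as a whole it gives a reaction energy of 39.1 kcal/mol in electronic energy between the minima at the two ends of the path at ωB97M-V/def2-TZVP//B3LYP-D3(BJ)/def2-SVP in the gas phase.

Now you can go through the guesses one by one. On the place of the saddle point along the path, the blind forecast that the transition state would be late holds: the saddle point is late. On the bond that forms, the blind forecast of 1.95 Å for C6-C9 at the transition state came out 0.01 Å too short, which counts as a hit. On the bond that breaks, the forecast of 2.05 Å for C6-O1 came out 0.28 Å too short. And on the energy, the blind forecast of 52.0 kcal/mol for the barrier in electronic energy above the minimum at the reactant end of the path at ωB97M-V/def2-TZVP//B3LYP-D3(BJ)/def2-SVP in the gas phase came out 3.5 kcal/mol too low.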